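`C/[N:8]=[N+:4](\C)[N-:7]c1ccccc1.C[C:6]#[CH:5]>>C[N:8]1[N:4](C)[N:7](c2ccccc2)[C:6](C)=[CH:5]1`

`C/[N:8]=[N+:4](\C)[N-:7]c1ccccc1Cl.C[C:6]#[CH:5]>>C[N:8]1[N:4](C)[N:7](c2ccccc2Cl)[C:6](C)=[CH:5]1`

Taken from left to right as drawn, the one reaction is a 1,3-dipolar cycloaddition of an azimine to an alkyne and so is the other.

The phenyl member and the 2-chlorophenyl member share the same reacting atoms. On each left-hand side stand two separate molecules: propyne, whose triple bond joins C6, which carries a methyl group, to the terminal C5, and an open chain of three nitrogen atoms, N8, N4 and N7. In that chain N8 carries a methyl group and is double-bonded to N4, which carries a second methyl group and the formal positive charge; N4 is single-bonded to N7, which carries the formal negative charge and the aryl group. On each right-hand side stands one neutral molecule, a ring of five atoms in the sequence N8, N4, N7, C6, C5. Two bonds are new there: N8-C5 forms and N7-C6 forms. N8-N4 drops to a single bond, and C5-C6, a triple bond on the left-hand side, is a double bond on the right-hand side. No bond is gone entirely, and both formal charges are gone. The one change from member to member is the aryl group: phenyl in the phenyl member, 2-chlorophenyl in the 2-chlorophenyl member. On both sides of each reaction this group sits directly on N7, an atom whose bonds change; on the right-hand side N7 is the ring atom bonded to C6. The chlorine atom lies further off, on the ring carbon next to the one bonded to N7.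

At neither level is a structure relaxed again: reactants and products stand as optimised at B3LYP-D3(BJ)/def2-SVP; gas phase and electronic energy are common to the four reaction energies; a reaction energy is, for both members, the difference between the separate, relaxed molecules of the two sides, left-hand side subtracted from right-hand side; lower means further towards the negative; at 1.0 kcal/mol or less apart, two reaction energies are too close to call.

The reaction energies at B3LYP-D3(BJ)/def2-SVP are -63.9 kcal/mol (the phenyl member) and -53.6 kcal/mol (the 2-chlorophenyl member): the phenyl member is lower in reaction energy by 10.3 kcal/mol.

For the reaction energy at ωB97M-V/def2-TZVP the calculation returns -63.8 kcal/mol for the phenyl member and -55.3 kcal/mol for the 2-chlorophenyl member; the two differ by 8.5 kcal/mol, with the phenyl member the lower.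

The difference, the 2-chlorophenyl member's reaction energy less the phenyl member's, is what a formal exchange would cost or give: the 2-chlorophenyl member's reaction forwards together with the phenyl member's backwards.

The step from B3LYP-D3(BJ)/def2-SVP to ωB97M-V/def2-TZVP changes the reaction energy of the phenyl member by +0.1 kcal/mol and that of the 2-chlorophenyl member by -1.7 kcal/mol; that takes the difference from +10.3 kcal/mol to +8.5 kcal/mol: a change of 1.8 kcal/mol.

From 377 reactions of this class 570 pairs were formed and counted: signs aside, the median is 1.6 kcal/mol for a reaction energy's shift and 1.1 kcal/mol for a difference's change, and 2.0 kcal/mol bounds the change in eight pairs out of ten; a lower member can be named at B3LYP-D3(BJ)/def2-SVP in 447 pairs: at ωB97M-V/def2-TZVP the same member is lower in 417, the other in 1, and the call is too close in 29; this pair is part of that count.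

If a further pair from the class is to be judged, carry the difference at B3LYP-D3(BJ)/def2-SVP over unchanged; eight times out of ten the difference at ωB97M-V/def2-TZVP lies within 2.0 kcal/mol of that; the lower member stays the lower in 417 of 447 pairs that can be ranked; one reaction energy alone shifts by 1.6 kcal/mol in the median, more than the 1.1 kcal/mol of a difference but short of double; whether either level is right in itself, these counts do not say.

This pair: a change of 1.8 kcal/mol in the difference, within the 2.0 kcal/mol that covers eight pairs in ten; the phenyl member stays the lower member, at B3LYP-D3(BJ)/def2-SVP and at ωB97M-V/def2-TZVP.

How often such an estimate holds was counted on some computed cases of the class; for further cases it may hold less often.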